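The first thought on seeing `[C@H]1(c2ccccc2)[C@@](C[N:7](C)C)(C(c2ccccc2O1)=O)C.[CH3:9][Br:3]>>c1cc(ccc1)[C@H]1[C@@](C)(C[N+:7]([CH3:9])(C)C)C(c2ccccc2O1)=O.[Br-:3]` would be of an attack from behind: the lone pair on N7 should reach C9 on the side opposite bromine as bromide leaves. What happens here is an SN2 attack on an alkyl halide by a tertiary amine. On the left stand two neutral molecules; on the right stand a quaternary ammonium cation and a bromide ion. In the drawing, N7-C9 forms and C9-Br3 breaks.

The forecaster argued that separating charge with nothing around it should be costly. The forecaster reasoned that bromide should be a good leaving group and that the methyl carbon should be easy to reach. It reasoned that three alkyl groups should make N7 a fairly strong nucleophile. The forecaster thought the methylene beside the quaternary ring carbon would cost N7 something in access. It assumed that rotation about the side chain should ease this cost. The carbonyl group and the rings should give some help to the positive end. The forecaster judged that this help and that cost would roughly cancel.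

The lengths came from the same reasoning. The forecaster concluded that the costly charge separation should make the transition state fairly late in geometry. The forecaster pictured the carbon-bromine bond as substantially stretched from its normal length. The forecaster pictured the forming N7-C9 bond as clearly longer than a finished ammonium bond.

Energies and structures were produced by OrbMol v2, a neural network potential. Counting starts at the two partners' complex, with gas-phase electronic energy, unless said otherwise.

Now the height of the step. The calculation arrives at a barrier of 24.4 kcal/mol. The blind forecast of 18.0 kcal/mol for the barrier lies 6.4 kcal/mol under the calculated value. The path started from one initial conformer.

Next comes the shape around the methyl carbon, where the optimised structure has N7-C9-Br3 at 180° at the saddle point. GFN2-xTB yielded both the charges and the Wiberg bond orders. The two changing bonds come out as N7-C9 with a bond order of 0.38 in the transition structure and C9-Br3 with a bond order of 0.57.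

What about the actual distances? The product has N7-C9 at 1.50 Å at the end of the path. The new bond shows N7-C9 at 1.95 Å in the transition structure. The guess of 2.12 Å for N7-C9 is 0.17 Å longer than the calculated value.

On the leaving side, the bromomethane shows C9-Br3 measuring 1.94 Å at the path's reactant end. Its counterpart at the top of the barrier is a C9-Br3 distance of 2.46 Å in the transition structure. The forecast of 2.47 Å for C9-Br3 is 0.01 Å longer than the calculated value. The potential approximates ωB97M-V in def2-TZVPD.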